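The question asks which bonds change in the step `CC[C@@H:9]1[C:7](=O)[CH:6]=[C:1]1C>>CC/[CH:9]=[C:1](\C)[CH:6]=[C:7]=O` and how high its barrier is.

C9 carries an ethyl group and one hydrogen, and it is the stereocentre of the reactant. Next to it stands C7, the ketone carbon, with the carbonyl oxygen on it. C6 carries one hydrogen and C1 carries a methyl group, and these two carbons share the ring's carbon-carbon double bond as drawn. C9 is joined to both C7 and C1, so C1, C6, C7 and C9 close a four-membered ring. C9 is the one saturated carbon of that ring.

The product has no ring. Its chain runs from C9 through C1 and C6 to C7, and C7 is now the central carbon of a ketene, doubly bonded to C6 on one side and to the oxygen on the other. Reactant and product are isomers, neither carries a formal charge, and each carbon keeps its hydrogens and its substituent. Setting the two drawings side by side, C7-C9 breaks, and no new connection between atoms forms. C7-C6 rises to a double bond, C1-C9 rises to a double bond, and C6-C1 drops to a single bond. Every bond of the ring thus changes, while the carbon-oxygen double bond stands in both drawings. C9 is no stereocentre in the product: it is an alkene carbon bearing the ethyl group, and C1 at the other end of that alkene bears the methyl group.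

No structure was relaxed in a solvent: each number there rests on single points at the gas-phase geometries and is set against the gas phase; energies are electronic, at B3LYP-D3(BJ)/def2-SVP, the barrier counted from the minimum at the reactant end of the path; 0.5 kcal/mol or less counts as about the same.

The calculation finds a barrier of 26.4 kcal/mol in the gas phase for this ring opening.

With the conductor-like model, acetonitrile raises the barrier by 1.5 kcal/mol; toluene raises it by 0.8 kcal/mol.

With SMD, acetonitrile raises the barrier by 1.7 kcal/mol; toluene raises it by 1.0 kcal/mol.

The conductor-like model and SMD lie within 0.5 kcal/mol of each other in the barrier, for each solvent.

Charges are IAO charges.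

The labelled atoms are C1, C6, C7 and C9, the ring carbons of the reactant as drawn, and the bonds that change at them are C7-C9, C7-C6, C1-C9 and C6-C1.

Signs aside, the labelled atoms bear 0.15 e more charge at the transition state than at the reactant end of the path.

Of every 100 steps computed alike whose labelled atoms bear over 0.10 e more charge, signs aside, at the transition state, acetonitrile in the conductor-like model lowers the barrier in 64, leaves it about the same in 20 and raises it in 16: this step is one of the 16 with the higher barrier; in SMD acetonitrile raises this step's barrier.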